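`CC(=O)O[C:3]([CH:9]=[O:4])=[C:7](C)[CH3:1]>>CC(=O)O/[C:3](=[CH:9]/[OH:4])[C:7](C)=[CH2:1]`

`C[C:7]([CH3:1])=[C:3](c1ncco1)[CH:9]=[O:4]>>C[C:7](=[CH2:1])/[C:3](c1ncco1)=[CH:9]\[OH:4]`

The pair shown is made of two reactions of a single class: each time, from left to right as drawn, a [1,5] sigmatropic shift of hydrogen from a methyl group, cis to the carbonyl group, to the oxygen of an enone or enal, giving a dienol.

The acetoxy member and the oxazol-2-yl member share one reacting frame. On the left-hand side of each stands an aldehyde: C9 carries O4 by a double bond and is joined to C3, and C3 is joined by a double bond to C7, which bears two methyl groups. One of these methyl groups is C1, with H1 among its hydrogens. On the right-hand side of each stands a dienol: C1 is a methylene end on C7, and O4 is a hydroxyl oxygen on C9 that carries the former H1. In both reactions H1-O4 forms and H1-C1 breaks. C1-C7 rises to a double bond, C3-C9 rises to a double bond, C7-C3 drops to a single bond and C9-O4 drops to a single bond. The one group that is changed stands on C3, in both members and on both sides. C3 is itself an atom whose bonds change, and it lies between C7 and C9 in the chain. In the acetoxy member the group is an ester group, joined to C3 through its single-bonded oxygen. In the oxazol-2-yl member it is a five-membered ring, joined to C3 through the ring carbon that lies between the ring nitrogen and the ring oxygen.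

A reaction energy is, for both members, the difference between the reactant and the product, each at its lowest located minimum, left-hand side subtracted from right-hand side; the four numbers rest on the structures optimised at B3LYP-D3(BJ)/def2-SVP; only the level changes; the reaction energies stay electronic and in the gas phase; reaction energies are ranked with their signs, the more negative being the lower, and not ranked at 1.0 kcal/mol or less apart.

Taken at B3LYP-D3(BJ)/def2-SVP, the reaction energy is 13.4 kcal/mol in the acetoxy member's case and 6.9 kcal/mol in the oxazol-2-yl member's: a difference of 6.5 kcal/mol, and the oxazol-2-yl member lies lower.

At ωB97M-V/def2-TZVP the acetoxy member shows a reaction energy of 12.6 kcal/mol, the oxazol-2-yl member one of 5.1 kcal/mol: the oxazol-2-yl member is lower in reaction energy by 7.5 kcal/mol.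

Subtracting the acetoxy member's reaction energy from the oxazol-2-yl member's gives the energy of a formal exchange: the oxazol-2-yl member's reaction forwards, the acetoxy member's backwards.

The step from B3LYP-D3(BJ)/def2-SVP to ωB97M-V/def2-TZVP changes the reaction energy of the acetoxy member by -0.8 kcal/mol and that of the oxazol-2-yl member by -1.8 kcal/mol; the difference reads -6.5 kcal/mol at B3LYP-D3(BJ)/def2-SVP and -7.5 kcal/mol at ωB97M-V/def2-TZVP and so changes by 1.0 kcal/mol.

For this class the count runs over 148 pairs, which draw on 120 reactions: 0.6 kcal/mol is the median size of a difference's change, 0.8 kcal/mol that of a reaction energy's shift; in eight pairs out of ten the change is 1.2 kcal/mol or less; for the 89 pairs that can be ranked at B3LYP-D3(BJ)/def2-SVP, the ranking at ωB97M-V/def2-TZVP is the same in 65, reversed in 1 and too close to call in 23; the pairs counted for the class include this pair.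

Given a further pair from this class, the difference at B3LYP-D3(BJ)/def2-SVP is kept as the estimate at ωB97M-V/def2-TZVP, with 1.2 kcal/mol either way covering eight cases out of ten; of the 89 ranked pairs the ranking survives in 65; single reaction energies are shifted more, but less than twice as much: 0.8 kcal/mol against 0.6 kcal/mol in the median; the counts compare one setting with the other and give no verdict on either level.

This pair: a change of 1.0 kcal/mol in the difference, within the 1.2 kcal/mol that covers eight pairs in ten; the ranking is the same both times: the oxazol-2-yl member lies lower at B3LYP-D3(BJ)/def2-SVP and at ωB97M-V/def2-TZVP.

How often such an estimate holds was counted on some computed cases of the class; for further cases it may hold less often.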